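`C1O[C@H:6]([CH3:9])[C@@H:8]1[OH:1]`

On C6 of `C1O[C@H:6]([CH3:9])[C@@H:8]1[OH:1]>>C(O[CH:6]=[CH2:9])[CH:8]=[O:1].[H][H]` sits a methyl group, C9, beside the ring oxygen and one hydrogen; on the neighbouring C8 sits a hydroxyl group, O1, beside a ring methylene and one hydrogen. Both carbons belong to the four-membered ring of the reactant `C[C@H]1OC[C@H]1O`, three carbons and one oxygen.

A hydrogen-hydrogen bond forms, a carbon-carbon bond breaks, a carbon-hydrogen bond breaks, a hydrogen-oxygen bond breaks, a carbon-carbon single bond becomes a double bond and a carbon-oxygen single bond becomes a double bond: this step and the other members of its class, steps that start from one molecule, taken from two public data sets and computed anew, share this pattern of bonds. The sorting looks at the changing bonds and at which of them share an atom, at nothing beyond in the molecule; the members hold up to 8 non-hydrogen atoms.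

Which hydrogens are involved? H9 is one of the three methyl hydrogens on C9, and H1 is the hydroxyl hydrogen on O1. C9-H9 breaks, O1-H1 breaks and H9-H1 forms, giving the second product, `[H][H]`, a hydrogen molecule.

Which bond of the ring is lost? C6-C8 breaks, the bond between the methyl-bearing carbon and the hydroxyl-bearing carbon, and the ring opens with it.

What is new in the open chain `[CH2:9]=[CH:6]OC[CH:8]=[O:1]`? C9-C6 rises to a double bond, and C8-O1 rises to a double bond. C6 now bears the terminal methylene C9 and the ether oxygen, a vinyl group on that oxygen; C8 now bears O1 as an aldehyde oxygen, and one hydrogen, at the end of the chain.

Which atoms take part in the change? At the saddle point, the reacting atoms H9, C9, C6, C8, O1 and H1 form a ring of six atoms.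

In this class one molecule passes through the saddle point; level, geometries and harmonic frequencies: B3LYP-D3(BJ)/def2-SVP; an ideal gas, 298.15 K, 1 atm; barriers count from the minimum at the reactant end of the path. Zero-point energy, thermal enthalpy and entropy all change on the way up; the first two changes, and minus the temperature times the third, make the electronic barrier a free energy of activation. This step's barrier is 69.4 kcal/mol in electronic energy and 63.4 kcal/mol in free energy: a correction of -6.0 kcal/mol. Among 41 steps of this class the correction runs from -8.7 kcal/mol to -5.5 kcal/mol in four cases of five, with -7.5 kcal/mol as its median; the step told here lies inside that range. With only the electronic barrier of a further step in hand: take off 7.5 kcal/mol, keep 2.0 kcal/mol as margin; at least four of five counted steps lay inside. On this step the rule predicts 61.9 kcal/mol, the calculation finds 63.4 kcal/mol, 1.5 kcal/mol away, inside the margin. B3LYP-D3(BJ)/def2-SVP puts this step's electronic barrier too low: on the same geometries ωB97M-V/def2-TZVP gives 79.1 kcal/mol.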